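Look at what the two paths share before you look at anything else. Both start from the same pair of molecules, `CC(C)/[CH:3]=[S+:1]/[O-:6]` and `c1ccc([C:7]#[CH:4])nc1`. Take the sulfur-containing molecule. C3 carries the isopropyl group and one hydrogen, and a double bond joins it to S1; S1 bears the formal positive charge, O6 the formal negative one. Now take the other molecule. It has a terminal triple bond: C4 bears a hydrogen and C7 bears the pyridine ring. Each path makes two new bonds, and each joins C3 and O6 to the two carbons of that triple bond. In both products C3-S1 drops to a single bond and C7-C4 drops to a double bond. Both products contain a five-membered ring of C3, S1, O6, C4 and C7, and in both transition states the reacting atoms form a ring of five atoms.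

Where, then, is the fork? It lies in which atom meets which carbon. On the substituted carbon at carbon path, C3 meets C7, the carbon with the pyridine ring: C3-C7 forms, O6-C4 forms, and you arrive at `CC(C)[C@H:3]1[S:1][O:6][CH:4]=[C:7]1c1ccccn1`. On the substituted carbon at oxygen path the pairing is crossed: C3-C4 forms, O6-C7 forms, and you arrive at `CC(C)[C@@H]1C=C(c2ccccn2)OS1`.

One convention before the questions: bond orders are Wiberg bond orders in the IAO basis, at B3LYP-D3(BJ)/def2-SVP. Now, what is open? How far has each pair of new bonds come at its transition state? How high is each barrier? And in what do the two transition states differ?

Walk the substituted carbon at carbon path to its saddle point. What do the new bonds look like there? The optimised structure has 2.38 Å for C3-C7 and 1.97 Å for O6-C4 at the transition state of the substituted carbon at carbon path. How far have they come in bond order? The two forming bonds have made 30% of their change in bond order on average.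

Now go back to the fork and take the other branch. Keep an eye on the labels, for the partners have swapped. Here the saddle point has 2.08 Å for C3-C4 and 2.46 Å for O6-C7 at the transition state of the substituted carbon at oxygen path. And the progress in bond order? The two forming bonds have made 29% of their change in bond order on average.

You now need energies. What follows is electronic energy at ωB97M-V/def2-TZVP on geometries from B3LYP-D3(BJ)/def2-SVP in the gas phase wherever nothing else is named, with each barrier counted from the separated molecules. Side by side, the barrier in electronic energy above the separated molecules at ωB97M-V/def2-TZVP//B3LYP-D3(BJ)/def2-SVP in the gas phase on the substituted carbon at carbon path, 19.4 kcal/mol, and that on the substituted carbon at oxygen path, 20.2 kcal/mol, are about the same. What is the verdict on the two paths? The barrier in electronic energy above the separated molecules at ωB97M-V/def2-TZVP//B3LYP-D3(BJ)/def2-SVP in the gas phase of the substituted carbon at oxygen path and that of the substituted carbon at carbon path lie 0.8 kcal/mol apart, which counts as about the same. The substituted carbon at carbon path and the substituted carbon at oxygen path lie too close to name a winner. What about the products at the end of each branch? The reaction energy in electronic energy between the separate, relaxed molecules of the two sides at ωB97M-V/def2-TZVP//B3LYP-D3(BJ)/def2-SVP in the gas phase on the substituted carbon at carbon path, -56.6 kcal/mol, and that on the substituted carbon at oxygen path, -57.3 kcal/mol, are about the same.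

What sets the two transition states apart? Take one question at a time. Has one pair of bonds made a different share of its change? The mean share of their change in bond order that the two forming bonds have made at the transition state of the substituted carbon at carbon path, 30%, and that at the transition state of the substituted carbon at oxygen path, 29%, are about the same. How evenly do the two forming bonds move within each path? The synchronicity at the transition state of the substituted carbon at oxygen path, 0.61, is smaller than that at the transition state of the substituted carbon at carbon path, 0.88. Which bond has come further on the crossed branch? At the transition state of the substituted carbon at oxygen path, O6-C7 is less advanced than C3-C4. And where along the way do the saddle points stand? The transition state is early in both paths.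

One comparison remains, and you can judge it for yourself. Set this beside the gap you have already seen: the barrier in electronic energy above the separated molecules at B3LYP-D3(BJ)/def2-SVP in the gas phase on the substituted carbon at oxygen path, 9.1 kcal/mol, is higher than that on the substituted carbon at carbon path, 7.7 kcal/mol.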